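`C[c:7]1[n:4][n:2][n:9](-c2cccc(-c3ccco3)c2)[n:3]1`

A methyl group sits on C7, and on N9 sits a phenyl ring that carries a furan ring at its meta position. Between C7 and N9 the five-membered ring runs one way through N3 alone and the other way through N4 and N2. The step as drawn is `C[c:7]1[n:4][n:2][n:9](-c2cccc(-c3ccco3)c2)[n:3]1>>C[C:7]#[N+:3][N-:9]c1cccc(-c2ccco2)c1.[N:4]#[N:2]`. As drawn, from left to right, this step is a loss of dinitrogen from a 2,5-disubstituted tetrazole to a nitrile imine.

Which bonds must change? C7-N4 breaks and N9-N2 breaks, and N4 and N2 leave the ring as dinitrogen, `N#N`. What remains is the open chain `C[C:7]#[N+:3][N-:9]c1cccc(-c2ccco2)c1`, with the methyl group still on C7, the aryl group still on N9, and N3 between them. As drawn, C7-N3 is a triple bond, N3 has a positive formal charge and N9 has a negative one.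

How high is the saddle point of this path, and how far does that height differ from level to level? The saddle point and the minima on both sides were optimised at B3LYP-D3(BJ)/def2-SVP, while M06-2X/6-311+G(d,p) and ωB97M-V/def2-TZVP are single points on those geometries. The level is B3LYP-D3(BJ)/def2-SVP in the gas phase and the energies are given in electronic energy, unless something else is named; a barrier is counted from the minimum at the reactant end of the path.

Take the barrier of the optimised path first. The calculation arrives at a 39.4 kcal/mol barrier in electronic energy above the minimum at the reactant end of the path at B3LYP-D3(BJ)/def2-SVP in the gas phase. The first single point on those geometries gives a 45.1 kcal/mol barrier in electronic energy above the minimum at the reactant end of the path at M06-2X/6-311+G(d,p)//B3LYP-D3(BJ)/def2-SVP in the gas phase. The second single point gives a 46.9 kcal/mol barrier in electronic energy above the minimum at the reactant end of the path at ωB97M-V/def2-TZVP//B3LYP-D3(BJ)/def2-SVP in the gas phase.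

What about the two ends of the path, with the closed ring at one and the open chain with dinitrogen at the other? The optimised minima have a reaction energy of 18.7 kcal/mol in electronic energy between the minima at the two ends of the path at B3LYP-D3(BJ)/def2-SVP in the gas phase. The first single point on those minima gives a reaction energy of 17.3 kcal/mol in electronic energy between the minima at the two ends of the path at M06-2X/6-311+G(d,p)//B3LYP-D3(BJ)/def2-SVP in the gas phase. The second single point gives a reaction energy of 20.5 kcal/mol in electronic energy between the minima at the two ends of the path at ωB97M-V/def2-TZVP//B3LYP-D3(BJ)/def2-SVP in the gas phase.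

How far does each single point stand from the geometry's own level for the barrier? For the first single point, going from B3LYP-D3(BJ)/def2-SVP to M06-2X/6-311+G(d,p)//B3LYP-D3(BJ)/def2-SVP, in electronic energy in the gas phase, raises the barrier, counted from the minimum at the reactant end of the path, by 5.7 kcal/mol. For the second single point, going from B3LYP-D3(BJ)/def2-SVP to ωB97M-V/def2-TZVP//B3LYP-D3(BJ)/def2-SVP, in electronic energy in the gas phase, raises the barrier, counted from the minimum at the reactant end of the path, by 7.5 kcal/mol.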